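Bonds to make and break, reading `C[C:1](C)=[C:6](C)C[CH2:3][C:9](N)=O>>C[C:1](C)([C:9](N)=O)[C:6]1(C)C[CH2:3]1`: make C3-C6 and C9-C1, break C3-C9. The steps of its class are taken from two public data sets and computed anew: those in which the same pattern of bonds between the same elements forms, breaks and changes in order.

Note to self: walk the reactant along its chain from the amide end. It is an open-chain primary amide with one carbon-carbon double bond in the chain, no ring and no formal charge. C9 is the amide carbon and bears the carbonyl oxygen and the amide nitrogen. C9 is joined to C3, a methylene carbon. C3 is joined to a second methylene carbon that has no label, and that one is joined to C6. C6 bears one methyl group and is double-bonded to C1. C1 bears two methyl groups. That makes the double bond tetrasubstituted, with no hydrogen on C1 or C6.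

All four reacting atoms are carbons: C1, C6, C3 and C9. At the saddle point they form a ring of four atoms. Three of the bonds on the list are drawn as plain making and breaking: C3-C9 breaks, C3-C6 forms, C9-C1 forms. The fourth is C6-C1, which drops to a single bond. The methyl groups and the amide's own bonds to oxygen and nitrogen are drawn the same on both sides.

New in the product is a three-membered ring made of C3, C6 and the unlabelled methylene carbon. C6 is now a ring carbon bearing its methyl group and, outside the ring, C1. C1 is now a quaternary carbon bearing the amide carbon C9. The product, like the reactant, carries no formal charge.

Both barriers are electronic energies in the gas phase, counted from the minimum at the reactant end of the path, on geometries from B3LYP-D3(BJ)/def2-SVP. From B3LYP/def2-SVP to B3LYP-D3(BJ)/def2-SVP this step's barrier goes from 89.5 kcal/mol to 87.1 kcal/mol: by -2.4 kcal/mol. The 256 steps of its class computed alike show -0.5 kcal/mol in the median for that change, eight of ten between -1.8 kcal/mol and +0.2 kcal/mol: this step lies under the lower end of that span. The class's median move, -0.5 kcal/mol, is small: what counts on a next step of this class computed alike is the allowance: the barrier at B3LYP/def2-SVP with the median added came within 1.3 kcal/mol of the barrier at B3LYP-D3(BJ)/def2-SVP in eight of ten or more of these steps. For this step the sum did not come within the allowance: 89.0 kcal/mol, 1.9 kcal/mol from its barrier at B3LYP-D3(BJ)/def2-SVP; without the median added the miss is 2.4 kcal/mol; this step is one of the 256 steps counted.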